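The forecaster could see the structures of both sides and the bonds that change, and it could see no number of the calculation. Those structures are `C(c1ccc(cc1)C)[C@]1(C[C@H]1c1ccccc1)[C:5](=O)[O-:1].[CH3:4][Cl:9]>>c1ccc(cc1)[C@H]1[C@]([C:5]([O:1][CH3:4])=O)(C1)Cc1ccc(cc1)C.[Cl-:9]`. The substrate is built on a three-membered carbon ring. One ring carbon bears the carboxylate group, whose carbon is C5, together with a benzyl group that has a methyl group on its aromatic ring; a neighbouring ring carbon bears a phenyl group. In the chloromethane, C4 carries Cl9. As drawn, O1-C4 forms and C4-Cl9 breaks, which gives the methyl ester and chloride. The drawing shows a halide displacement at carbon by a carboxylate.

The forecaster reasoned that C4 would be open to attack by O1. It reasoned that the groups beyond C5 would hardly interfere with the approach. The forecaster argued that the charge spread over both carboxylate oxygens would make O1 a weak nucleophile. In electronic energy the saddle point was expected to lie above the separated partners. The forecaster thought the two aromatic rings would help slightly by stabilising the charge. Free energy should then add the entropy lost when two molecules combine. Those two contributions were expected to make up the forecast barrier. For the geometry, the forecaster reasoned that an exothermic step should stretch C4-Cl9 beyond its usual length. It reasoned that O1-C4 should be long compared with the same bond in an ester.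

The energies and coordinates were computed with the neural network potential OrbMol v2. In what follows, numbers mean gas-phase free energy (Grimme's treatment of low modes, 1 atm and 298 K), measured from the separate molecules, save where noted. The overall step has a reaction energy of -0.4 kcal/mol between the separated, relaxed molecules of both sides. The climb comes out as a 16.2 kcal/mol barrier. The blind guess of 17.0 kcal/mol for the barrier lay 0.8 kcal/mol too high. One starting conformer lies behind the barrier.

The chloromethane has C4-Cl9 of length 1.81 Å at the reactant end, and the saddle point shows C4-Cl9 measuring 2.26 Å at the saddle point. As for this bond, the forecast of 2.15 Å for C4-Cl9 ended up 0.11 Å too short. Next, charges and Wiberg bond orders were computed with GFN2-xTB. The saddle point carries a bond order of 0.50 for C4-Cl9 in the transition state, a bond order of 0.37 for O1-C4 and a bond order of 1.38 for C5-O1. The substrate has given up charge at the transition state, and the chloromethane has taken up charge at the saddle point. The three reacting atoms of the displacement make an angle O1-C4-Cl9 of 176° at the transition state. The ester in the product has O1-C4 of length 1.45 Å at the path's end, and the saddle point shows O1-C4 at 2.00 Å in the transition state. The guess of 2.00 Å for O1-C4 turned out right to the printed digit. The potential approximates ωB97M-V in def2-TZVPD.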